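Look first at what all four paths share. You start from the same two molecules: the dipole `C[C:6]1=[N+:9]([O-:8])CCC1`, a five-membered ring, and the alkene `C/[CH:5]=[CH:1]\CC#N`. In the dipole, C6 carries a methyl group and a double bond to the positively charged N9, and N9 carries the negatively charged O8. In the alkene, C5 carries a methyl group, C1 carries a cyanomethyl group, and a double bond joins the two. What has to happen? Two bonds form on every path, one at C6 and one at O8, and each end of the dipole takes one alkene carbon. C6-N9 drops to a single bond, and so does C1-C5.

Where is the fork? It lies in which alkene carbon goes to which end of the dipole. One pairing forms C6-C1 and O8-C5, as in `C[C:6]1=[N+:9]([O-:8])CCC1.C/[CH:5]=[CH:1]\CC#N>>C[C@:6]12CCC[N:9]1[O:8][C@@H:5](C)[C@H:1]2CC#N`. There, C5 with its methyl group ends up bonded to O8, and C1 with its cyanomethyl group ends up bonded to C6. The other pairing forms C6-C5 and O8-C1, as in `C[C:6]1=[N+:9]([O-:8])CCC1.C/[CH:5]=[CH:1]\CC#N>>C[C@@:6]12CCC[N:9]1[O:8][C@H:1](CC#N)[C@@H:5]2C`. Now the methyl-bearing C5 is bonded to C6, and the cyanomethyl-bearing C1 is bonded to O8. Each pairing comes in two shapes of transition state, endo and exo. That gives you four names: the endo methyl-bearing carbon at oxygen path, the endo methyl-bearing carbon at carbon path, the exo methyl-bearing carbon at oxygen path and the exo methyl-bearing carbon at carbon path.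

So you have three things to ask of each one. How far have the new bonds come at the transition state? How high is the barrier? And can you name a winner among the four?

To follow the bonds, you need one convention: the bond orders are of Wiberg's kind, in the IAO basis, at B3LYP-D3(BJ)/def2-SVP. Begin with the endo oxygen pairing. How far have its bonds come? C6-C1 has made 43% of its change in bond order at the transition state of the endo methyl-bearing carbon at oxygen path, and O8-C5 has made 45% of its change in bond order. For the heights you need a second convention: unless something else is named, barriers are counted from the separated molecules and given in electronic energy, in the gas phase, at ωB97M-V/def2-TZVP//B3LYP-D3(BJ)/def2-SVP. Here you have a barrier of 14.8 kcal/mol in electronic energy above the separated molecules at ωB97M-V/def2-TZVP//B3LYP-D3(BJ)/def2-SVP in the gas phase on the endo methyl-bearing carbon at oxygen path.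

Now swap the two alkene carbons and keep the endo shape. What do the new bonds do here? C6-C5 has made 47% of its change in bond order at the transition state of the endo methyl-bearing carbon at carbon path, and O8-C1 has made 44% of its change in bond order. This path shows a barrier of 15.8 kcal/mol in electronic energy above the separated molecules at ωB97M-V/def2-TZVP//B3LYP-D3(BJ)/def2-SVP in the gas phase on the endo methyl-bearing carbon at carbon path.

Turn to the exo shape, with the oxygen pairing again. C6-C1 has made 42% of its change in bond order at the transition state of the exo methyl-bearing carbon at oxygen path, and O8-C5 has made 43% of its change in bond order. The calculation arrives at a barrier of 12.9 kcal/mol in electronic energy above the separated molecules at ωB97M-V/def2-TZVP//B3LYP-D3(BJ)/def2-SVP in the gas phase on the exo methyl-bearing carbon at oxygen path.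

One path remains, the exo carbon pairing. C6-C5 has made 42% of its change in bond order at the transition state of the exo methyl-bearing carbon at carbon path, and O8-C1 has made 40% of its change in bond order. Its height comes out as a barrier of 13.6 kcal/mol in electronic energy above the separated molecules at ωB97M-V/def2-TZVP//B3LYP-D3(BJ)/def2-SVP in the gas phase on the exo methyl-bearing carbon at carbon path.

Now set the four side by side. The lowest barriers in electronic energy above the separated molecules at ωB97M-V/def2-TZVP//B3LYP-D3(BJ)/def2-SVP in the gas phase in the series are about the same: 12.9 kcal/mol on the exo methyl-bearing carbon at oxygen path and 13.6 kcal/mol on the exo methyl-bearing carbon at carbon path. How do you read the two exo paths? The barrier in electronic energy above the separated molecules at ωB97M-V/def2-TZVP//B3LYP-D3(BJ)/def2-SVP in the gas phase of the exo methyl-bearing carbon at carbon path and that of the exo methyl-bearing carbon at oxygen path lie 0.7 kcal/mol apart, which counts as about the same. For the verdict, the exo methyl-bearing carbon at oxygen path and the exo methyl-bearing carbon at carbon path lie too close to name a winner. The series as a whole spans a range of 2.9 kcal/mol between the lowest and the highest value of the barrier in electronic energy above the separated molecules at ωB97M-V/def2-TZVP//B3LYP-D3(BJ)/def2-SVP in the gas phase in the series.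

What about the pairs that differ in name? Take the oxygen pairing in its two shapes: from the exo methyl-bearing carbon at oxygen path to the endo methyl-bearing carbon at oxygen path the barrier in electronic energy above the separated molecules at ωB97M-V/def2-TZVP//B3LYP-D3(BJ)/def2-SVP in the gas phase goes up by 1.9 kcal/mol, from 12.9 kcal/mol to 14.8 kcal/mol. Across the diagonal, the barrier in electronic energy above the separated molecules at ωB97M-V/def2-TZVP//B3LYP-D3(BJ)/def2-SVP in the gas phase on the endo methyl-bearing carbon at carbon path, 15.8 kcal/mol, is higher than that on the exo methyl-bearing carbon at oxygen path, 12.9 kcal/mol. Across the other diagonal, the barrier in electronic energy above the separated molecules at ωB97M-V/def2-TZVP//B3LYP-D3(BJ)/def2-SVP in the gas phase on the exo methyl-bearing carbon at carbon path, 13.6 kcal/mol, is lower than that on the endo methyl-bearing carbon at oxygen path, 14.8 kcal/mol.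

What sort of transition states are these? The transition state is central in all four paths. Do the two new bonds keep pace on the oxygen pairing? O8-C5 and C6-C1 are about equally far along at the transition state of the endo methyl-bearing carbon at oxygen path, and O8-C5 and C6-C1 are about equally far along at the transition state of the exo methyl-bearing carbon at oxygen path. You can also read this from one number per path. The endo pair has a synchronicity of 0.98 at the transition state of the endo methyl-bearing carbon at oxygen path and a synchronicity of 0.97 at the transition state of the endo methyl-bearing carbon at carbon path. The exo pair has a synchronicity of 0.99 at the transition state of the exo methyl-bearing carbon at oxygen path and a synchronicity of 0.98 at the transition state of the exo methyl-bearing carbon at carbon path.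

Finally, look past the saddle points to the products, where each path has closed its ring through C6, N9 and O8. What does each path release? In rising order of the reaction energy in electronic energy between the separate, relaxed molecules of the two sides at ωB97M-V/def2-TZVP//B3LYP-D3(BJ)/def2-SVP in the gas phase: the endo methyl-bearing carbon at oxygen path, -31.3 kcal/mol, and the endo methyl-bearing carbon at carbon path, -31.1 kcal/mol, and the exo methyl-bearing carbon at carbon path, -30.7 kcal/mol, and the exo methyl-bearing carbon at oxygen path, -30.4 kcal/mol, about the same.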